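Student: How high is the barrier of this step, and how much does that number depend on the level of theory?

Tutor: Two bonds have to be made in `CS[c:5]1o[cH:3][cH:7][cH:4]1.FC[CH:8]=[O:6]>>CS[C@@:5]12O[C@@H:3]([CH:7]=[CH:4]1)[C@@H:8](CF)[O:6]2`: C3-C8 and C5-O6. Nothing breaks outright in the drawing. C8-O6 drops to a single bond, C3-C7 drops to a single bond and C4-C5 drops to a single bond, while C7-C4 rises to a double bond.

Now look at the partners. The five-membered ring of `CS[c:5]1[cH:4][cH:7][cH:3]o1` contains one oxygen, and C3 and C5 are the two ring carbons bonded to it. The methylthio group stands on C5. In the aldehyde `[O:6]=[CH:8]CF`, C8 and O6 make up the carbonyl group, and C8 carries the fluoromethyl group. C3 takes the carbonyl carbon and C5 takes the carbonyl oxygen, so C8 and O6 form a new bridge across the old ring in `CS[C@:5]12[CH:4]=[CH:7][C@H:3](O1)[C@@H:8](CF)[O:6]2`. In that product C5 is bonded to two oxygens and to the sulfur. At the saddle point the reacting atoms form a ring of six atoms, and the shape is endo.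

The step drawn here, read from left to right, is a hetero-Diels-Alder reaction of a diene with a heterodienophile.

The saddle point and the minima on both sides were optimised at B3LYP-D3(BJ)/def2-SVP, and every other level in this answer is a single point on those geometries. Two questions are open. How high does the saddle point stand above the separated molecules at the level of the geometry? And what does each other level give for the barrier and the reaction energy on the same structures?

Let us fix the convention: the setting, unless another is named: electronic energy, B3LYP-D3(BJ)/def2-SVP, the gas phase, with a barrier measured from the separated molecules. The optimised structures yield a barrier that comes to 13.6 kcal/mol above the separated molecules, in electronic energy at B3LYP-D3(BJ)/def2-SVP in the gas phase. For the step as a whole there comes a reaction energy that comes to 2.0 kcal/mol between the separate, relaxed molecules of the two sides, in electronic energy at B3LYP-D3(BJ)/def2-SVP in the gas phase.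

The first other level keeps the basis set and leaves out the dispersion term. That single point brings a barrier that comes to 21.0 kcal/mol above the separated molecules, in electronic energy at B3LYP/def2-SVP//B3LYP-D3(BJ)/def2-SVP in the gas phase. The step as a whole then has a reaction energy that comes to 9.0 kcal/mol between the separate, relaxed molecules of the two sides, in electronic energy at B3LYP/def2-SVP//B3LYP-D3(BJ)/def2-SVP in the gas phase. At B3LYP-D3(BJ)/def2-SVP, in electronic energy, the D3(BJ) dispersion term lowers the barrier, counted from the separated molecules, by 7.4 kcal/mol.

Three levels remain, and they share one basis set. The first of them returns a barrier that comes to 18.1 kcal/mol above the separated molecules, in electronic energy at M06-2X/def2-TZVP//B3LYP-D3(BJ)/def2-SVP in the gas phase. Beside it stands a reaction energy that comes to 0.3 kcal/mol between the separate, relaxed molecules of the two sides, in electronic energy at M06-2X/def2-TZVP//B3LYP-D3(BJ)/def2-SVP in the gas phase. In electronic energy in the gas phase, the change from B3LYP-D3(BJ)/def2-SVP to M06-2X/def2-TZVP//B3LYP-D3(BJ)/def2-SVP raises the barrier, counted from the separated molecules, by 4.5 kcal/mol.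

The second of them supplies a barrier that comes to 16.7 kcal/mol above the separated molecules, in electronic energy at ωB97M-V/def2-TZVP//B3LYP-D3(BJ)/def2-SVP in the gas phase. Its partner figure is a reaction energy that comes to -1.6 kcal/mol between the separate, relaxed molecules of the two sides, in electronic energy at ωB97M-V/def2-TZVP//B3LYP-D3(BJ)/def2-SVP in the gas phase. In electronic energy in the gas phase, the change from B3LYP-D3(BJ)/def2-SVP to ωB97M-V/def2-TZVP//B3LYP-D3(BJ)/def2-SVP raises the barrier, counted from the separated molecules, by 3.1 kcal/mol.

The third yields a barrier that comes to 20.0 kcal/mol above the separated molecules, in electronic energy at ωB97X-D/def2-TZVP//B3LYP-D3(BJ)/def2-SVP in the gas phase. With it comes a reaction energy that comes to 3.2 kcal/mol between the separate, relaxed molecules of the two sides, in electronic energy at ωB97X-D/def2-TZVP//B3LYP-D3(BJ)/def2-SVP in the gas phase. In electronic energy in the gas phase, the change from B3LYP-D3(BJ)/def2-SVP to ωB97X-D/def2-TZVP//B3LYP-D3(BJ)/def2-SVP raises the barrier, counted from the separated molecules, by 6.4 kcal/mol.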